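A: Here is the molecule. `C1CCCCN1CCCOc1cc[c:4]([C:6]2([CH2:8][CH2:5][CH2:1][CH2:3][CH2:2]2)[OH:7])cc1`

B: Start at the piperidine nitrogen, which carries a propyl chain ending in an ether oxygen on a benzene ring. Opposite that oxygen on the benzene ring sits C4, and the bond C4-C6 joins the benzene ring to a cyclohexane ring. C6 also bears the hydroxyl oxygen O7. The ring atoms C6, C8, C5, C1, C3 and C2 form the moving part.

A: The motion is a cyclohexane ring leaving its chair.

B: O7 on C6 is axial and C4 on C6 is equatorial in the starting chair.

A: The coordinates and energies are those of OrbMol v2, a neural network potential.

B: Now the forecast, made from the drawing and the motion alone.

The forecaster took this for the best chair, with the only real penalty a mild contact between O7 and the axial hydrogens on C5 and C3. Leaving it meant passing a crest where several ring torsions flattened toward eclipsing, and parent cyclohexane set the scale. The forecaster reasoned that the ring could keep quaternary C6 away from the flattest segment, which held the crest near the parent value, while relief at the axial oxygen cancelled the extra torsional cost of geminal substitution. In the twist-boat, the forecaster placed C6 where O7 and the aryl group both sat pseudo-staggered, and the lost cross-ring contacts put the end a little below the parent's. The aryl ring could rotate a little away from the hydrogens on C8 and C2 without serious contact. The forecaster treated the piperidine tail as a remote spectator.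

A: What shapes did the calculation find?

B: The ring begins as a chair and ends as a twist-boat. At the transition state the ring's puckering amplitude comes to 0.57 Å; it is 0.57 Å in the chair and 0.77 Å in the twist-boat.

A: What is the energy scale?

B: The zero is the first minimum, in gas-phase electronic energy. The calculation puts a 10.8 kcal/mol barrier on the path.

A: The path was traced from a single initial conformer. The forecast of 10.5 kcal/mol for the barrier came out 0.3 kcal/mol too low.

B: The end lies 5.8 kcal/mol above the start. That leaves a barrier of 5.0 kcal/mol for the way back.

A: On end minus start the forecaster said 5.2 kcal/mol, which is 0.6 kcal/mol too low.

B: The potential stands in for ωB97M-V/def2-TZVPD.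

A: Whether this chair is the lower of the two was not computed.

B: Other ways out of this chair, and the other chair, were not computed.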